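Student: What becomes of the bonds in this four-membered ring, and how high is its barrier in each of two calculations?

Tutor: Read the groups off the reactant, `C[C:1]1=[CH:8][C:3](=O)[C@:7]1(C)c1ccoc1`, atom by atom. C7 is a quaternary ring carbon: it bears a methyl group and a furan ring, bound through a furan carbon that has no bond to the furan oxygen, and its other two bonds go to C1 and C3. It is the one stereocentre as drawn. Next to it, C3 is the carbonyl carbon, with its oxygen doubly bound. C1 carries the second methyl group. C8 bears one hydrogen and lies between C1 and C3, joined to C1 by the ring's double bond. The four carbons C1, C8, C3 and C7 make up the four-membered ring. The whole reaction as drawn is `C[C:1]1=[CH:8][C:3](=O)[C@:7]1(C)c1ccoc1>>C/[C:1]([CH:8]=[C:3]=O)=[C:7](/C)c1ccoc1`. The step drawn here, read from left to right, is an electrocyclic ring opening of a cyclobutenone to a vinylketene.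

Now take the bonds between the labelled atoms. C3-C7 breaks, and the ring is gone with it. C3-C8 rises to a double bond, C1-C7 rises to a double bond, and C8-C1 drops to a single bond. The furan ring and both methyl groups have no bond on that list. In the open-chain product, `C/[C:1]([CH:8]=[C:3]=O)=[C:7](/C)c1ccoc1`, C3 bears the oxygen and C8, each by a double bond, and this is the new ketene unit. C7 has lost its stereocentre and now bears its methyl group and the furan ring on a new double bond to C1. As drawn, the two methyl groups stand on opposite sides of that double bond.

Geometries from B3LYP-D3(BJ)/def2-SVP; on them electronic energies in the gas phase, barriers from the minimum at the reactant end of the path. From B3LYP-D3(BJ)/def2-SVP to B3LYP-D3(BJ)/def2-TZVP this step's barrier goes from 25.1 kcal/mol to 23.9 kcal/mol: by -1.2 kcal/mol. Of its class 95 steps are computed alike: for them that move has a median of -1.4 kcal/mol, and eight of ten lie between -1.9 kcal/mol and -1.1 kcal/mol: this step lies inside that span. For a next step of this class computed alike: add the class's median to the barrier at B3LYP-D3(BJ)/def2-SVP and allow for 0.5 kcal/mol: in eight of ten or more of these steps the sum lay that near the barrier at B3LYP-D3(BJ)/def2-TZVP. For this step too the sum came within the allowance: 23.7 kcal/mol, 0.2 kcal/mol from its barrier at B3LYP-D3(BJ)/def2-TZVP; taken as it is, the barrier at B3LYP-D3(BJ)/def2-SVP misses that at B3LYP-D3(BJ)/def2-TZVP by 1.2 kcal/mol; this step is itself among the 95 steps counted.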